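Could you walk me through the step `CC(C)(C)/[N:3]=[CH:1]/[CH:5]=[CH:4]\[O:2][C:9](C)=O>>CC(C)(C)[N:3]([C:9](C)=O)/[CH:1]=[CH:5]\[CH:4]=[O:2]`, atom by atom?

N3-C9 is the new bond, and O2-C9 is lost. The step drawn here, read from left to right, is a 1,5-shift of an acyl group from oxygen to nitrogen. On the left stands one open-chain molecule, an ester. Its oxygen O2 is bonded to C4 and to the carbonyl carbon C9, which also carries a methyl group and its own carbonyl oxygen. C4 is joined by a double bond to C5, C5 by a single bond to C1, and C1 by a double bond to N3, an imine nitrogen whose other substituent is a tert-butyl group. C1, C4 and C5 each bear one hydrogen. On the right stands an amide that is also an aldehyde. N3 has three carbon neighbours: C1, C9 and the central carbon of the tert-butyl group. C9 is the carbonyl carbon of that amide. O2 has lost its acyl group and is the aldehyde oxygen on C4. Along the chain, C4-O2 rises to a double bond, C5-C4 drops to a single bond, C1-C5 rises to a double bond, and N3-C1 drops to a single bond.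

Both levels are run on one set of geometries, from B3LYP-D3(BJ)/def2-SVP; the energies are electronic, in the gas phase; each reaction energy is taken between the reactant and the product, each at its lowest located minimum. From B3LYP-D3(BJ)/def2-SVP to ωB97M-V/def2-TZVP this step's reaction energy goes from -2.2 kcal/mol to 1.2 kcal/mol; the shift is +3.4 kcal/mol; so the reaction energy changes sign with the level. In this class, with 156 steps counted, the median shift is +2.6 kcal/mol and eight of ten fall between +0.7 kcal/mol and +3.4 kcal/mol; among those counted, this step lies at the upper end of that span. With a further step of this class in hand, the class's rule gives its reaction energy at ωB97M-V/def2-TZVP as the one at B3LYP-D3(BJ)/def2-SVP plus 2.6 kcal/mol, usually to within 1.9 kcal/mol (how far the span above reaches from its median); that margin is on the change of level alone. Worked on this step, -2.2 kcal/mol plus 2.6 kcal/mol makes 0.4 kcal/mol; the calculation at ωB97M-V/def2-TZVP has 1.2 kcal/mol; 0.8 kcal/mol apart, inside the margin.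

How often such an estimate holds was counted on some computed cases of the class; for further cases it may hold less often.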